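Read as drawn, `Cl[C:6][CH2:9]c1ncco1>>Cl/[CH:6]=[CH:9]/c1ncco1` places a chlorine atom on C6 and joins C6 to C9, which bears H9, a second hydrogen and an oxazole ring, attached through the ring carbon between nitrogen and oxygen. On the right-hand side the former H9 is bonded to C6, and C6 and C9 are drawn with a double bond. The step drawn here, read from left to right, is a 1,2-shift of hydrogen in a singlet carbene. H9-C6 forms, H9-C9 breaks, and C9-C6 rises to a double bond, in the same step.

How high is the saddle point that separates the two ends? And when one figure is quoted for that height, which kind of energy does it belong to, and from which starting point is it counted? The height of one saddle point can be stated in several ways, each of them correct.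

What follows is electronic energy at ωB97M-V/def2-TZVP on geometries from B3LYP-D3(BJ)/def2-SVP in the gas phase, with each barrier counted from the reactant at its lowest located minimum, wherever nothing else is named. On that convention the step has a barrier of 12.1 kcal/mol at ωB97M-V/def2-TZVP//B3LYP-D3(BJ)/def2-SVP in the gas phase, in electronic energy, above the reactant at its lowest located minimum.

The first term to add to the bare electronic energy is vibrational. Zero-point energy is the vibrational energy that a molecule keeps even in its lowest vibrational state. With it included, the step shows a barrier of 10.2 kcal/mol at ωB97M-V/def2-TZVP//B3LYP-D3(BJ)/def2-SVP in the gas phase, in electronic energy with zero-point energy, above the reactant at its lowest located minimum. The level used for the geometries offers the same comparison. At B3LYP-D3(BJ)/def2-SVP in the gas phase, electronic energy with zero-point energy in place of electronic energy lowers the barrier, counted from the reactant at its lowest located minimum, by 1.9 kcal/mol.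

Next in line is enthalpy, where the saddle point comes out with a barrier of 9.9 kcal/mol at ωB97M-V/def2-TZVP//B3LYP-D3(BJ)/def2-SVP in the gas phase, in enthalpy, above the reactant at its lowest located minimum. Passing to free energy in the harmonic treatment, the step has a barrier of 10.9 kcal/mol at ωB97M-V/def2-TZVP//B3LYP-D3(BJ)/def2-SVP in the gas phase, in free energy (harmonic, 1 atm), above the reactant at its lowest located minimum. The treatment of low modes is another choice, and the scheme after Grimme gives a barrier of 10.4 kcal/mol at ωB97M-V/def2-TZVP//B3LYP-D3(BJ)/def2-SVP in the gas phase, in free energy (low modes after Grimme, 1 atm), above the reactant at its lowest located minimum. The geometry level again offers the comparison. At B3LYP-D3(BJ)/def2-SVP in the gas phase, free energy (low modes after Grimme, 1 atm) in place of electronic energy lowers the barrier, counted from the reactant at its lowest located minimum, by 1.7 kcal/mol.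

Last among the kinds of energy comes the standard state. The other standard state gives a barrier of 10.9 kcal/mol at ωB97M-V/def2-TZVP//B3LYP-D3(BJ)/def2-SVP in the gas phase, in free energy (harmonic, 1 M), above the reactant at its lowest located minimum. With the low modes treated after Grimme, that standard state gives a barrier of 10.4 kcal/mol at ωB97M-V/def2-TZVP//B3LYP-D3(BJ)/def2-SVP in the gas phase, in free energy (low modes after Grimme, 1 M), above the reactant at its lowest located minimum.

So far every figure has been counted from the reactant at its lowest located minimum. Where else can a count begin? The path has a minimum at its reactant end, a starting point of its own. Back in electronic energy, that zero carries a barrier of 11.4 kcal/mol at ωB97M-V/def2-TZVP//B3LYP-D3(BJ)/def2-SVP in the gas phase, in electronic energy, above the minimum at the reactant end of the path.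

Where does the step lead? The step has a reaction energy of -61.6 kcal/mol at ωB97M-V/def2-TZVP//B3LYP-D3(BJ)/def2-SVP in the gas phase, in electronic energy, between the minima at the two ends of the path. The same path has a reaction energy of -67.0 kcal/mol at B3LYP-D3(BJ)/def2-SVP in the gas phase, in electronic energy, between the minima at the two ends of the path.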